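The forecaster saw only the structures and the list of bonds that change, and it saw no number from the calculation. The drawing before it was `C([N:9]1[C@@H]([C@H]([C@H](O)[C@@H](C1)O[C@@H]1[C@H](O)[C@H]([C@H]([C@H](O1)CO)O)O)O)CO)CC[CH2:2][Br:8]>>[C@@H]1(O)[C@@H](C[N+:9]2([C@H](CO)[C@H]1O)CCC[CH2:2]2)O[C@H]1O[C@H](CO)[C@@H]([C@@H]([C@H]1O)O)O.[Br-:8]`. The change drawn is a displacement of bromide by an amine of the same chain, which closes a ring.

The reactant is built on a six-membered ring that holds one nitrogen, and a second six-membered ring that holds one oxygen hangs from it through an oxygen link. N9 carries a chain of four carbons, and the terminal carbon of that chain, C2, bears Br8. The N9-C2 bond forms and the C2-Br8 bond breaks. The product has a new five-membered ring. The nitrogen of the product carries a formal positive charge, and bromide is a separate anion.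

The forecaster reasoned that going from neutral groups to a separated cation and anion would be expensive with nothing around the developing charges. It reasoned that this would stretch the carbon-bromine bond strongly at the transition state. It expected the short tether to help by holding the nitrogen lone pair close to C2. It expected a weak carbon-bromine bond and a good leaving group to help too. It thought hydroxyl groups on both rings could reach the departing bromide and ease the charge. The forecaster thought the branched ring carbon on the nitrogen and the short tether would keep the approach from being ideal. It reasoned that hydroxyl groups bonded to one another in the reactant would offset part of the gain. The forecaster concluded that the forming N9-C2 bond would be clearly advanced at the saddle point. It guessed one value for the barrier and one length for each of the two changing bonds.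

OrbMol v2 (a neural network potential) yielded both geometries and energies. Barriers start from the reactant-side minimum, as gas-phase free energy (1 atm, 298 K, low modes after Grimme), unless noted.

For this ring closure the calculation returns a 23.5 kcal/mol barrier; the blind forecast of 23.0 kcal/mol for the barrier came out 0.5 kcal/mol too low. Beside that barrier stands a reaction energy that comes to -0.2 kcal/mol from the first minimum to the last, with the products together as an ion pair. The path was traced from a single initial conformer.

Now the two bonds. Wiberg bond orders were taken from GFN2-xTB. The saddle point has N9-C2 with a bond order of 0.34 at the saddle point and C2-Br8 with a bond order of 0.54.

For the bond to bromine, the reactant has C2-Br8 measuring 1.95 Å at the reactant end. The saddle point shows C2-Br8 at 2.51 Å at the saddle; the forecast of 2.50 Å for C2-Br8 turned out 0.01 Å too short.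

On the new bond to nitrogen, the product has an N9-C2 separation of 1.52 Å at the end of the path. The saddle point shows an N9-C2 distance of 2.03 Å in the transition state; the guess of 2.05 Å for N9-C2 turned out 0.02 Å too long. The potential was fitted to ωB97M-V with def2-TZVPD.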